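`CCC(=O)/[CH:2]=[CH:7]/[CH2:4][SiH:3](C)C>>CCC(=O)[C@@H:2]([CH:7]=[CH2:4])[SiH:3](C)C`

`CC(C)C/[CH:2]=[CH:7]/[CH2:4][SiH:3](C)C>>CC(C)C[C@H:2]([CH:7]=[CH2:4])[SiH:3](C)C`

The two reactions drawn here belong to one class: read from left to right, each is a 1,3-silyl shift of an allylsilane.

The propanoyl member and the isobutyl member share one reacting frame. Si3 carries a hydrogen and two methyl groups and is bonded to the methylene carbon C4; C4 is bonded to C7, and C7 is joined to C2 by a carbon-carbon double bond, with one hydrogen on each of C7 and C2. In both reactions the bond Si3-C2 forms and the bond Si3-C4 breaks, so the silyl group ends on the other terminus of the three-carbon allyl unit. In the same step C4-C7 rises to a double bond and C7-C2 drops to a single bond. The one group that differs stands directly on C2, the atom that receives Si3. In the propanoyl member it is a propanoyl group, whose carbonyl carbon is bonded to C2 and to an ethyl group, so the reactant is a ketone. In the isobutyl member it is an isobutyl group, a saturated chain whose methylene carbon is bonded to C2. Each product has C2 as a stereocentre bearing hydrogen, Si3, the varied group and a vinyl group made of C7 and C4, with C4 as its terminal methylene carbon.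

All barriers here come from one level, B3LYP-D3(BJ)/def2-SVP, in the gas phase; for either member a barrier is the height above the reactant at its lowest located minimum; one set of geometries, from B3LYP-D3(BJ)/def2-SVP, serves both kinds of energy, and the harmonic frequencies come from there too; no lower barrier is named where the two lie within 1.0 kcal/mol; a free energy here means 298.15 K and an ideal gas at 1 atm for every molecule.

The barriers in electronic energy are 43.0 kcal/mol for the propanoyl member and 51.3 kcal/mol for the isobutyl member; the gap is 8.3 kcal/mol, and the lower barrier is the propanoyl member's.

The propanoyl member's barrier stands at 43.1 kcal/mol and the isobutyl member's at 51.3 kcal/mol in free energy; the propanoyl member's is the lower by 8.2 kcal/mol.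

The propanoyl member's barrier moves by +0.1 kcal/mol from electronic energy to free energy, the isobutyl member's by 0.0 kcal/mol; the gap between the two, counted as the isobutyl member's barrier less the propanoyl member's, changes from +8.3 kcal/mol to +8.2 kcal/mol, by 0.1 kcal/mol.

For the 257 pairs counted in this class, which 198 reactions make up, a gap moves by 0.3 kcal/mol in the median where a barrier moves by 0.4 kcal/mol (sizes alone), and by 0.6 kcal/mol or less in eight pairs of ten; among the 166 pairs with a called gap in electronic energy the order is the same in free energy for 153, the other way round for none and too close to call for 13; this pair is one of those counted.

For a further pair of this class, take the gap in electronic energy as the estimate of the gap in free energy, usually to within 0.6 kcal/mol; a single barrier moves further, though by less than twice as much: 0.4 kcal/mol in the median against 0.3 kcal/mol; how true the harmonic treatment is lies outside these numbers.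

This pair's gap moves by 0.1 kcal/mol, within the allowance of 0.6 kcal/mol; the propanoyl member has the lower barrier in electronic energy and in free energy alike: the order holds.

How often such an estimate holds was counted on some computed cases of the class; for further cases it may hold less often.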